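`C[C:2]#[N+:3][N-:8][C:4](CC#N)=[CH2:5]`

The bonds that have to be made and broken lie among the labelled atoms C2, N3, N8, C4 and C5 of `C[C:2]#[N+:3][N-:8][C:4](CC#N)=[CH2:5]>>C[C:2]1=[N:3][N:8]=[C:4](CC#N)[CH2:5]1`. As drawn, from left to right, this step is a 1,5-electrocyclisation of an N-vinyl nitrile imine. The reactant `[CH2:5]=[C:4](CC#N)[N-:8][N+:3]#[C:2]C` is an open chain of these five atoms. C2 carries a methyl group and is joined by a triple bond to N3. N3 bears a formal positive charge and is joined by a single bond to N8, which bears a formal negative charge. N8 is joined by a single bond to C4. C4 carries a cyanomethyl group and is joined by a double bond to C5, a terminal methylene carbon with two hydrogens and no other substituent. The two ends of the chain are therefore C2 and C5, and these two atoms are not bonded in the reactant. The cyano group of the side chain carries no labels, and its bonds are the same on both sides of the arrow. Both sides hold the same atoms, and no hydrogen changes its place. One new bond is needed, and C2-C5 closes the chain. No bond of the chain breaks outright. Three drawn bond orders change in the same step. C2-N3 drops to a double bond. C4-C5 drops to a single bond. N8-C4 rises to a double bond. In the product `C[C:2]1=[N:3][N:8]=[C:4](CC#N)[CH2:5]1` the new ring has five members, the formal charges on N3 and N8 are gone, and C5 is a ring methylene between C2 and C4. B3LYP-D3(BJ)/def2-SVP, gas phase, for energies, geometries and harmonic frequencies alike; in this class one molecule passes through the saddle point, and both barriers count from the reactant at its lowest located minimum. Added here is the change in zero-point energy, the energy that a molecule's vibrations keep even at absolute zero. 19.1 kcal/mol in electronic energy, 18.3 kcal/mol with zero-point energy: a correction of -0.8 kcal/mol. Over 99 counted reactions of the class: a median of -0.7 kcal/mol, -0.8 kcal/mol to -0.5 kcal/mol for four in five. Among these reactions a correction of -0.7 kcal/mol brought the electronic barrier to the one with zero-point energy, within a margin of 0.2 kcal/mol, in at least four cases in five. Here: 18.4 kcal/mol with the median correction, 18.3 kcal/mol by the calculation: 0.1 kcal/mol apart, inside the margin.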